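The bonds that have to be made can be read from the drawing: `N#CC[N:1]=[N+:4]=[N-:6].C[C:9]#[C:2]c1cc(F)cc(F)c1>>C[c:9]1[n:6][n:4][n:1](CC#N)[c:2]1-c1cc(F)cc(F)c1`. Two new bonds form, N1-C2 and N6-C9, and no bond is drawn as broken. N1 carries the cyanomethyl group, and N6 is the terminal nitrogen of the azide, with a formal negative charge. C2 carries the difluorophenyl ring, and C9 carries the methyl group. The new ring holds five atoms: N1, N4, N6, C9 and C2. C2-C9, triple in the drawing on the left, and N4-N6, double there, stay as bonds of that ring. The step drawn here, read from left to right, is a 1,3-dipolar cycloaddition of an azide to an alkyne.

Before trusting any barrier for this step, a sceptic asks where it was obtained. The saddle point and the minima on both sides were optimised at B3LYP-D3(BJ)/def2-SVP, and each of the other levels here is a single point on those structures. How high is the barrier at the geometry's own level? What do the other levels give? By how much does each differ from the geometry's own value? Here the level is B3LYP-D3(BJ)/def2-SVP in the gas phase, energies are told in electronic energy and a barrier is measured from the complex of the two partners, save where something else is named.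

The optimisation itself leads to a barrier of 21.3 kcal/mol above the complex of the two partners, in electronic energy at B3LYP-D3(BJ)/def2-SVP in the gas phase. The first single point returns a barrier of 21.5 kcal/mol above the complex of the two partners, in electronic energy at B3LYP/def2-SVP//B3LYP-D3(BJ)/def2-SVP in the gas phase. The second brings a barrier of 22.2 kcal/mol above the complex of the two partners, in electronic energy at PBE0-D3(BJ)/def2-TZVP//B3LYP-D3(BJ)/def2-SVP in the gas phase. The third comes out with a barrier of 24.8 kcal/mol above the complex of the two partners, in electronic energy at ωB97M-V/def2-TZVP//B3LYP-D3(BJ)/def2-SVP in the gas phase. The fourth arrives at a barrier of 26.8 kcal/mol above the complex of the two partners, in electronic energy at ωB97X-D/def2-TZVP//B3LYP-D3(BJ)/def2-SVP in the gas phase.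

What separates the two ends of the path, then? The optimisation itself leads to a reaction energy that comes to -63.3 kcal/mol between the minima at the two ends of the path, in electronic energy at B3LYP-D3(BJ)/def2-SVP in the gas phase. The first single point returns a reaction energy that comes to -62.7 kcal/mol between the minima at the two ends of the path, in electronic energy at B3LYP/def2-SVP//B3LYP-D3(BJ)/def2-SVP in the gas phase. The second brings a reaction energy that comes to -68.0 kcal/mol between the minima at the two ends of the path, in electronic energy at PBE0-D3(BJ)/def2-TZVP//B3LYP-D3(BJ)/def2-SVP in the gas phase. The third comes out with a reaction energy that comes to -65.5 kcal/mol between the minima at the two ends of the path, in electronic energy at ωB97M-V/def2-TZVP//B3LYP-D3(BJ)/def2-SVP in the gas phase. The fourth arrives at a reaction energy that comes to -64.6 kcal/mol between the minima at the two ends of the path, in electronic energy at ωB97X-D/def2-TZVP//B3LYP-D3(BJ)/def2-SVP in the gas phase.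

Now the barrier again, one level at a time. What does the dispersion term amount to on its own? At B3LYP-D3(BJ)/def2-SVP, in electronic energy, the D3(BJ) dispersion term moves the barrier, counted from the complex of the two partners, by 0.2 kcal/mol: the two values count as about the same. What separates the second single point from the geometry's own level? In electronic energy in the gas phase, the change from B3LYP-D3(BJ)/def2-SVP to PBE0-D3(BJ)/def2-TZVP//B3LYP-D3(BJ)/def2-SVP moves the barrier, counted from the complex of the two partners, by 0.9 kcal/mol: the two values count as about the same. And the third? In electronic energy in the gas phase, the change from B3LYP-D3(BJ)/def2-SVP to ωB97M-V/def2-TZVP//B3LYP-D3(BJ)/def2-SVP raises the barrier, counted from the complex of the two partners, by 3.5 kcal/mol. And the fourth? In electronic energy in the gas phase, the change from B3LYP-D3(BJ)/def2-SVP to ωB97X-D/def2-TZVP//B3LYP-D3(BJ)/def2-SVP raises the barrier, counted from the complex of the two partners, by 5.5 kcal/mol.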